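Look at what is drawn on the board: `[CH:8](=[CH:3]\[C:4](=O)n1cc(c(-c2ccc(cc2)OC)c1)-c1ccc(OC)cc1)/c1ccc(cc1)OC.[S-:2]CCO>>c1cc(ccc1-c1cn(/[C:4](=[CH:3]\[C@H:8](c2ccc(OC)cc2)[S:2]CCO)[O-])cc1-c1ccc(OC)cc1)OC`. What can you read off? On the left, the sulfur S2 of the hydroxyethanethiolate carries the negative charge. In the substrate, C8 bears a methoxyphenyl ring and is double-bonded to C3. C3 is joined to the carbonyl carbon C4, and C4 sits on the nitrogen of a five-membered ring that carries two further methoxyphenyl rings. On the right, C8-S2 has formed, C8-C3 has dropped to a single bond, C3-C4 has risen to a double bond, the carbonyl double bond has dropped to a single bond, and the negative charge stands on the oxygen of C4.

Read left to right, the step is a conjugate addition of a thiolate to an unsaturated carbonyl compound.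

Now put yourself in the place of someone without numbers. The forecaster was given the structures, the changing bonds, the method and what was asked, and no number. How high should the barrier be? The forecaster reasoned that the ring nitrogen would donate little to C4, so the carbonyl should behave like that of a ketone. The forecaster expected the two rings on the five-membered ring to help stabilize the developing charge in the gas phase. The forecaster expected the methoxyphenyl ring on C8 to lower the electrophilicity of C8, and it thought that attack would sacrifice the conjugation of that ring with the alkene. The thiolate should be a stabilized anion, and the forecaster thought its hydroxyl group would calm it further. The forecaster reasoned that ion-dipole contacts would bind the two partners, and that these would be partly given up at the transition state. The forecaster concluded that this binding should keep the barrier in the gas phase from vanishing.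

And the forming bond? The forecaster expected a product close in energy to the reactants, and it thought the transition state would be long in distance, with C8-S2 stretched past a normal carbon-sulfur bond.

What does the calculation say?

Energies and coordinates were computed with OrbMol v2 (a neural network potential). The potential aims to copy ωB97M-V with def2-TZVPD. Energies and geometries both include a correction from a small network trained on like steps at the potential's target DFT level.

For the energies, the scale is gas-phase electronic energy, from the complex of the two partners. How high is the climb? The computation yields an activation barrier of 3.3 kcal/mol. The blind guess of 9.0 kcal/mol for the barrier ended up 5.7 kcal/mol too high. Next comes an energy change of 2.2 kcal/mol, from the first minimum to the last. The start is one located arrangement of the partners, in one conformer, which need not be the lowest.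

Now the bonds. GFN2-xTB gave charges and Wiberg bond orders. How far have they changed at the saddle point? You find C8-S2 with a bond order of 0.42 in the transition state, C8-C3 with a bond order of 1.40 and C3-C4 with a bond order of 1.25.

That leaves the distance. The optimised structures have a C8-S2 length of 1.99 Å at the path's end and C8-S2 at 2.34 Å in the transition structure. The forecast of 2.40 Å for C8-S2 lay 0.06 Å too long. Not drawn is a hydrogen bond at all three points, from a hydroxyl hydrogen to S2. One barrier of the step, forward or back, is near the method's error. The saddle point lies below the separated partners.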